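`COB(OC)/[CH:6]=[CH:5]/[CH:4]=[CH2:9].N#C[C:3]#[CH:7]>>COB(OC)[C@H:6]1[CH:5]=[CH:4][CH2:9][CH:7]=[C:3]1C#N`

`C[Si](C)(C)/[CH:6]=[CH:5]/[CH:4]=[CH2:9].N#C[C:3]#[CH:7]>>C[Si](C)(C)[C@@H:6]1[CH:5]=[CH:4][CH2:9][CH:7]=[C:3]1C#N`

The pair shown is made of two reactions of a single class: each time, from left to right as drawn, a Diels-Alder reaction with an alkyne as the dienophile.

The single change between the two structures is the group on C6: a dimethoxyboryl group in the dimethoxyboryl member, a trimethylsilyl group in the trimethylsilyl member. On the left-hand side of each reaction stand two molecules. One is an open chain of four carbons, C9, C4, C5 and C6, with double bonds at C9-C4 and C5-C6 and a single bond at C4-C5. The other is an alkyne with its triple bond at C7-C3 and a cyano group on C3. The right-hand side of each reaction is one molecule, a six-membered carbon ring with the ring atoms C6, C5, C4, C9, C7 and C3. It has two bonds that the left-hand side lacks, C9-C7 and C6-C3, and these close the ring. The double bonds at C9-C4 and C5-C6 are gone: each drops to a single bond. C4-C5 rises to a double bond, and the triple bond at C7-C3 is now a double bond. The changed group sits directly on C6, an atom of a new bond, on both sides: at the end of the open chain on the left, and on a ring carbon bonded to C3 and C5 on the right.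

For both members the reaction energy is taken between the separate, relaxed molecules of the two sides, right-hand side less left-hand side; neither kind of energy has structures of its own: structures and harmonic frequencies are those of B3LYP-D3(BJ)/def2-SVP; reaction energies are ranked with their signs, the more negative being the lower, and not ranked at 1.0 kcal/mol or less apart; what is compared throughout is the reaction energy at B3LYP-D3(BJ)/def2-SVP in the gas phase; the conditions behind a free energy are an ideal gas at 1 atm for each molecule, and 298.15 K; two molecules end as one in both reactions: translation and rotation are given up for vibration, a loss of entropy that the free energy counts and the electronic energy does not. The reaction energies in electronic energy are -64.5 kcal/mol (the dimethoxyboryl member) and -69.5 kcal/mol (the trimethylsilyl member), so that the trimethylsilyl member lies 5.0 kcal/mol lower. In free energy the dimethoxyboryl member shows a reaction energy of -47.7 kcal/mol, the trimethylsilyl member one of -52.0 kcal/mol; the two differ by 4.3 kcal/mol, with the trimethylsilyl member the lower. The difference, the trimethylsilyl member's reaction energy less the dimethoxyboryl member's, is what a formal exchange would cost or give: the trimethylsilyl member's reaction forwards together with the dimethoxyboryl member's backwards. From electronic energy to free energy, +16.8 kcal/mol is the shift of the dimethoxyboryl member's reaction energy and +17.5 kcal/mol that of the trimethylsilyl member's; the difference reads -5.0 kcal/mol in electronic energy and -4.3 kcal/mol in free energy and so changes by 0.7 kcal/mol. Within the class (112 counted pairs from 157 reactions), a reaction energy shifts by 16.8 kcal/mol in the median, a difference by 0.4 kcal/mol (sizes only); eight in ten differences change by 0.7 kcal/mol at most; of 92 pairs with a lower member in electronic energy, that member is still the lower in free energy in 90, the other one in none, and the call is too close in 2; this pair is one of the pairs counted for the class. On a further pair from this class, take the difference in free energy to be its value in electronic energy: within 0.7 kcal/mol of that value eight times out of ten; the lower member stays the lower in 90 of 92 pairs that can be ranked; one reaction energy alone shifts by 16.8 kcal/mol in the median, at least double the 0.4 kcal/mol of a difference; what is measured is the change of the kind of energy, not the error of the harmonic treatment. This pair: a change of 0.7 kcal/mol in the difference, within the 0.7 kcal/mol that covers eight pairs in ten; the ranking is the same both times: the trimethylsilyl member lies lower in electronic energy and in free energy.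

How often such an estimate holds was counted on some computed cases of the class; for further cases it may hold less often.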